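Begin at the metal, with the groups that sit next to it, and read them off this step: `[CoH:1]<-1(<-[C-]#[O+])(<-[CH2:5]=[CH:2]1[C@@]1(CO)[C@H]([C@@H](O)[C@@H](O1)n1c(=O)[nH]c(cc1)=O)O)(<-[C-]#[O+])<-[P:4](c1ccccc1)(C)C>>[Co:1](<-[P:4](c1ccccc1)(C)C)(<-[C-]#[O+])([CH2:5][CH2:2][C@@]1(CO)[C@@H](O)[C@H]([C@@H](O1)n1ccc([nH]c1=O)=O)O)<-[C-]#[O+]`

At the start Co1 bears dimethylphenylphosphine and two carbon monoxide ligands. Co1 also carries H1 and holds the alkene C2-C5 side-on, and C2 bears a sugar ring with a uracil base. What kind of step do you have here? The change drawn is an insertion of an alkene into a cobalt-hydrogen bond that gives the linear alkyl. Which atoms should you watch? C2-H1 forms, and Co1-H1 and Co1-C2 pass into an agostic contact. At the end H1 and C2 are held by Co1 in an agostic contact, which the drawing omits. The alkene starts lined up with the bond from Co1 to H1. At the start P4 stands beside H1 on Co1, and at the end it still stands beside H1. How were the points obtained? The neural network potential OrbMol v2 yielded both energies and geometries; OrbMol v2 was fitted to ωB97M-V/def2-TZVPD, and a small network trained at this level on like steps corrected geometries and energies alike. The complex was treated as a singlet at all three points.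

The forecaster was given the drawing, the kind of step, the method and a note on the starting form, and no number. The forecaster took the metal for a crowded, electron-rich hydride and reasoned that the strongly donating phosphine pushed electrons into the alkene and onto the hydride, which held the alkene firmly yet helped H1 migrate. It judged that the carbon monoxide ligands kept the metal-hydrogen bond fairly weak and left the metal able to accept the alkyl, and it expected an easy step. With the alkene already lined up, it pictured a short slip in which H1 leaned onto C2 while C5 tightened onto the metal. It reasoned that the quaternary sugar carbon on C2 and the phosphine beside H1 hindered that delivery a little and lifted the barrier somewhat above the ordinary for such insertions. The forecaster expected an unsaturated alkyl that gained a carbon-hydrogen bond and a metal-carbon bond but lost the hold on the alkene, and it judged that an agostic contact at C2 and nearby oxygen atoms helped enough to leave the step gently downhill. It placed the saddle point early to central, with Co1-H1 only a little stretched and C2-H1 still long.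

Now turn to the calculation. How steep is the way up? Gas-phase electronic energy is meant, measured from the starting minimum. You read a climb of 2.6 kcal/mol to the saddle point. The path began from one starting conformer. On the barrier the forecaster said 9.0 kcal/mol, which is 6.4 kcal/mol too high. And where does the step finish? The step ends 6.3 kcal/mol below its start, which leaves you with a return barrier of 8.9 kcal/mol. For end minus start the forecast came to -5.0 kcal/mol, 1.3 kcal/mol too high.

Where does the moving hydrogen stand? C2-H1 runs from 1.66 Å at the top of the barrier to 1.18 Å in the final form. The guess of 1.70 Å for C2-H1 at the transition state lay 0.04 Å too long. Co1-H1 passes from 1.47 Å through 1.48 Å at the top of the barrier to 1.71 Å. The guess for Co1-H1 at the saddle, 1.53 Å, ended up 0.05 Å too long. What about the carbons? Co1-C2 is 2.11 Å at the top of the barrier, against 2.18 Å in the starting form and 2.19 Å in the final form. At the top of the barrier Co1-C5 is 2.06 Å, in the final form 1.96 Å. At the top of the barrier C2-C5 comes to 1.41 Å; it is 1.38 Å in the starting form and 1.50 Å in the final form. And the shape of the moving core? The angle C5-Co1-H1 measures 89° at the top of the barrier. At the top of the barrier the angle Co1-H1-C2 comes to 84°.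

How firm is the barrier? In one direction, forward or back, the barrier is near the method's error. What else must you carry along when you read these energies? The electronic energies hold no zero-point energy, while a hydrogen moves in this step. What lies outside this path? Forms with the ligands rearranged were not computed. No other reactive group of the molecule was examined. Just this step of the cycle was computed. Which carbon ends on cobalt was set by the drawing and not found by the calculation.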